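`[C-:2]#[O+:6].[H]/N=[C:4](\CN)[CH2:9]C`

On seeing the two structures, the forecaster thought of carbon monoxide inserting into the bond between the imine carbon C4 and the methylene carbon C9, with no metal to help. Partner A is `[C-:2]#[O+:6]`, which bears C2 and O6, and partner B is `[H]/N=[C:4](/[CH2:9]C)CN`, which bears C4 and C9. As drawn, C9-C2 and C2-C4 form and C9-C4 breaks, so the ethyl group leaves C4 for C2 and the carbon of carbon monoxide comes to stand between the ethyl group and the imine carbon. The forecaster pictured a single motion, with C2 attaching to C4 and the ethyl group migrating onto C2. It reasoned that C9 would bridge C2 and C4 in a tight three-membered arrangement. The forecaster judged carbon monoxide a poor partner for such a step. It reasoned that a saturated carbon-carbon bond would have to be broken and that an alkyl group would have to cross a narrow triangle. The forecaster thought that nothing on the substrate would ease the break, and it expected a barrier to match. For the geometry, the forecaster reasoned that C9 would sit roughly midway between its old and new partners. It expected C9-C2 and C9-C4 to be long and comparable, with the forming bond slightly the longer of the two. The forecaster reasoned that bond breaking and bond making would be balanced and that the reaction would be close to thermoneutral, so the transition state should lie central on the path.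

Attention now passes to the calculation, and first to the height of the climb. The level is ωB97M-V/def2-TZVP//B3LYP-D3(BJ)/def2-SVP in the gas phase and the energies are given in electronic energy, unless something else is named; a barrier is counted from the separated molecules. For the step at hand, keeping the structures of the saddle point and of the minima on both sides as B3LYP-D3(BJ)/def2-SVP gave them, the barrier in electronic energy above the separated molecules in the gas phase is 73.8 kcal/mol at B3LYP-D3(BJ)/def2-SVP, 79.9 kcal/mol at M06-2X/def2-TZVP and 81.7 kcal/mol at ωB97M-V/def2-TZVP. The blind forecast of 60.0 kcal/mol for the barrier in electronic energy above the separated molecules at ωB97M-V/def2-TZVP//B3LYP-D3(BJ)/def2-SVP in the gas phase was 21.7 kcal/mol too low. The two partners can then be looked at one by one: the electronic distortion energy of partner B at B3LYP-D3(BJ)/def2-SVP in the gas phase, 61.6 kcal/mol, is larger than that of partner A, 0.9 kcal/mol. The same analysis has an electronic interaction energy of 11.2 kcal/mol between the two distorted partners at the transition state at B3LYP-D3(BJ)/def2-SVP in the gas phase.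

A look at the geometry comes next, beginning with the new bond to the migrating carbon. The optimised structure has a C9-C2 distance of 2.21 Å at the transition state, to be read beside a C9-C2 distance of 1.51 Å at the product end of the path. The blind forecast of 2.10 Å for C9-C2 at the transition state was 0.11 Å too short, which counts as a hit. The path also has a C9-C4 distance of 1.51 Å at the reactant end of the path and then a C9-C4 distance of 2.04 Å at the transition state. The forecast of 1.98 Å for C9-C4 was 0.06 Å too short, which counts as a hit. The remaining carbon-carbon contact shows a C2-C4 distance of 1.46 Å and a C2-C4 distance of 1.52 Å at the product end of the path. The motion across the saddle point appears as a single imaginary frequency of 689i cm-1. Of the stretching of the three forming and breaking bonds in the imaginary mode, C9-C4 makes up 59%, and of the stretching of the three forming and breaking bonds in the imaginary mode, C9-C2 makes up 33%. As to the course of the step, the path has a single stage.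

How far each bond has come is a separate question. By bond order is meant the Wiberg bond order in the IAO basis, by charge the IAO charge, at B3LYP-D3(BJ)/def2-SVP. The saddle point carries a bond order of 0.33 for C9-C2 at the transition state, a bond order of 0.37 for C9-C4 and a bond order of 1.04 for C2-C4. The bond to oxygen has a bond order of 2.14 for C2-O6. On the charge between the partners, partner A has given up 0.19 e of charge at the transition state, and partner B has taken up 0.19 e of charge at the transition state. In terms of progress, C9-C2 stands at 33% of its change in bond order at the transition state, and C9-C4 stands at 63% of its change in bond order. C2-C4 stands at 107% of its change in bond order. C2-C4 is further along than C9-C4 at the transition state, and C9-C4 is further along than C9-C2 at the transition state. On average the three forming and breaking bonds stand at 68% of their change in bond order at the transition state. The blind forecast that the transition state would be central does not hold: the transition state is late.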